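Question: for the step `C=C1O[CH2:1][C:7](=O)[NH:3][C:6]1=O>>C=C1O[CH2:1][C:6]1=O.O=[C:7]=[NH:3]`, which bonds change, and what margin belongs on its barrier?

Two carbonyl groups flank N3 in `C=C1O[CH2:1][C:7](=O)[NH:3][C:6]1=O`, one on C7 and one on C6, and N3 carries one hydrogen; C1 is a methylene group bonded to C7 and to the ring oxygen. In this step, as in every member of its class, a carbon-carbon bond forms, a carbon-carbon bond breaks, a carbon-nitrogen bond breaks and a carbon-nitrogen single bond becomes a double bond; the members are steps that start from one molecule, all from two public data sets and recomputed here. The sorting looks at the changing bonds and at which of them share an atom, at nothing beyond in the molecule; the members hold up to 10 non-hydrogen atoms.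

The reactant is a single neutral molecule with a ring of six atoms: C1, C7, N3, C6, a carbon bearing an exocyclic methylene group, and the ring oxygen. Two ring atoms separate C1 from C6 along either path round the ring: C7 and N3 on one side, the ring oxygen and the methylene-bearing carbon on the other. C1-C7 breaks and N3-C6 breaks in the same step, which cuts C7 and N3 out of the ring as one unit. N3-C7 rises to a double bond. That unit is the second product, isocyanic acid, `[NH:3]=[C:7]=O`, in which C7 bears two double bonds, one to N3 and one to oxygen. C1-C6 forms, and this new bond closes the four-membered ring of `C=C1O[CH2:1][C:6]1=O`. In that ring, C1 bears C6 where it bore C7, and C6 bears C1 where it bore N3. At the saddle point, the reacting atoms C1, C7, N3 and C6 form a ring of four atoms.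

B3LYP-D3(BJ)/def2-SVP for energies, geometries and harmonic frequencies alike, an ideal gas at 298.15 K and 1 atm; in this class one molecule passes through the saddle point, and barriers count from the minimum at the reactant end of the path. From electronic to Gibbs free energy a barrier adds three changes: zero-point energy, thermal enthalpy, and entropy times minus the temperature. This step's barrier is 97.4 kcal/mol in electronic energy and 92.0 kcal/mol in free energy: a correction of -5.4 kcal/mol. -1.5 kcal/mol is the entropy term by itself: translation and nearly all rotation of the single molecule carry through to the saddle point unchanged. In the 151 steps counted for this class the median correction is -3.0 kcal/mol, four in five from -4.1 kcal/mol to -1.5 kcal/mol; this step's correction lies under that range. The rule to carry over: electronic barrier less 3.0 kcal/mol gives the barrier in free energy, within 1.5 kcal/mol for at least four in five counted steps. Here: 97.4 kcal/mol less 3.0 kcal/mol leaves 94.4 kcal/mol, against 92.0 kcal/mol computed: 2.4 kcal/mol apart, outside the margin.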